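The bonds to be made in `C/[N:4]=[N+:8](\C)[N-:3]C1CCC1.FC(F)(F)[C:6]#[CH:1]>>C[N:4]1[N:8](C)[N:3](C2CCC2)[C:6](C(F)(F)F)=[CH:1]1` are N4-C1 and N3-C6, and the drawing has none that must be broken outright. As drawn, from left to right, this step is a 1,3-dipolar cycloaddition of an azimine to an alkyne.

The azimine `C/[N:4]=[N+:8](\C)[N-:3]C1CCC1` is an open chain of three nitrogen atoms, N4, N8 and N3. N4, at one end, carries a methyl group and is drawn with a double bond to N8. N8, the middle atom, carries the second methyl group and the formal positive charge. N3, at the other end, has a single bond to N8, carries the formal negative charge and bears a cyclobutyl group, a carbon ring of four atoms attached through one of its carbons. The alkyne `[CH:1]#[C:6]C(F)(F)F` has its triple bond between C1 and C6; C1 carries one hydrogen atom and C6 carries a trifluoromethyl group.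

The right side is a single molecule, `C[N:4]1[CH:1]=[C:6](C(F)(F)F)[N:3](C2CCC2)[N:8]1C`, with a five-membered ring made up of N4, N8, N3, C6 and C1, and it carries no formal charge on any atom. The new bond N4-C1 joins the methyl-bearing end of the nitrogen chain to the carbon with the hydrogen atom. The new bond N3-C6 joins the cyclobutyl-bearing end to the carbon with the trifluoromethyl group. N4-N8 drops to a single bond, and C1-C6 drops to a double bond, the one double bond of the ring. Each ring nitrogen has three single bonds.

A reaction energy is the difference between the separate, relaxed molecules of the two sides; electronic energies in the gas phase are used throughout; the geometries come from B3LYP-D3(BJ)/def2-SVP and stay the same at both levels. At B3LYP/def2-SVP this step's reaction energy is -54.4 kcal/mol; at B3LYP-D3(BJ)/def2-SVP it is -62.9 kcal/mol; the shift is -8.5 kcal/mol. Within the class, over 413 counted steps, the shift has a median of -8.1 kcal/mol, eight of ten from -9.8 kcal/mol to -6.8 kcal/mol; this step, one of those counted, lies inside that span. With a further step of this class in hand, the class's rule gives its reaction energy at B3LYP-D3(BJ)/def2-SVP as the one at B3LYP/def2-SVP less 8.1 kcal/mol, give or take 1.7 kcal/mol, as far as that span reaches from the median; it is the shift's spread that the margin measures: how near either level comes to the true value is another matter. On this step: -54.4 kcal/mol less 8.1 kcal/mol gives -62.5 kcal/mol; the calculation at B3LYP-D3(BJ)/def2-SVP has -62.9 kcal/mol, 0.4 kcal/mol away, inside the margin.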